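Five atoms make up the ring at the saddle point of `c1ccc([N+:4](=[CH2:8])[O-:7])cc1.C[C:5](C(F)(F)F)=[CH2:1]>>C[C@:5]1(C(F)(F)F)[CH2:8][N:4](c2ccccc2)[O:7][CH2:1]1`: C8, N4, O7, C1 and C5. As drawn, from left to right, this step is a 1,3-dipolar cycloaddition of a nitrone to an alkene.

I start with the drawing, as I do with any reaction. In the first molecule, C8 is a methylene end double-bonded to N4. N4 carries the phenyl ring and a formal plus charge, and O7 is attached to N4 with a formal minus charge. In the second molecule, C1 is a methylene end double-bonded to C5, and C5 carries a methyl group and a trifluoromethyl group. Two bonds form, C8-C5 and O7-C1. C8-N4 drops to a single bond, and so does C5-C1. The product `C[C@@:5]1(C(F)(F)F)[CH2:1][O:7][N:4](c2ccccc2)[CH2:8]1` is a five-membered ring with one nitrogen and one oxygen side by side, the phenyl ring on N4, and four carbon neighbours around C5.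

The saddle point is the endo one, with methyl as the reference group. It and the minima on both sides were optimised at B3LYP-D3(BJ)/def2-SVP in the gas phase, and the other levels are single points on those structures.

Two questions come to mind when I want to write a barrier in my notebook. How high is it for this pair, and how far does the number differ from one level to another? And what energy separates the two starting molecules from the ring?

Unless the sentence names something else, read every energy as electronic energy at B3LYP-D3(BJ)/def2-SVP in the gas phase and every barrier as measured from the separated molecules. Starting with the optimised structures themselves, the calculation gives a barrier of 2.3 kcal/mol at B3LYP-D3(BJ)/def2-SVP in the gas phase, in electronic energy, above the separated molecules. For the ring against the two starting molecules, this step has a reaction energy of -36.7 kcal/mol at B3LYP-D3(BJ)/def2-SVP in the gas phase, in electronic energy, between the separate, relaxed molecules of the two sides.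

Now the same structures go to a second level. The step shows a barrier of 6.7 kcal/mol at M06-2X/6-311+G(d,p)//B3LYP-D3(BJ)/def2-SVP in the gas phase, in electronic energy, above the separated molecules. Its ring comes with a reaction energy of -40.6 kcal/mol at M06-2X/6-311+G(d,p)//B3LYP-D3(BJ)/def2-SVP in the gas phase, in electronic energy, between the separate, relaxed molecules of the two sides. Going from B3LYP-D3(BJ)/def2-SVP to M06-2X/6-311+G(d,p)//B3LYP-D3(BJ)/def2-SVP, in electronic energy in the gas phase, raises the barrier, counted from the separated molecules, by 4.4 kcal/mol.

One further level remains, again as single points on those structures. The step shows a barrier of 10.4 kcal/mol at ωB97X-D/def2-TZVP//B3LYP-D3(BJ)/def2-SVP in the gas phase, in electronic energy, above the separated molecules. Its ring comes with a reaction energy of -36.5 kcal/mol at ωB97X-D/def2-TZVP//B3LYP-D3(BJ)/def2-SVP in the gas phase, in electronic energy, between the separate, relaxed molecules of the two sides. Going from B3LYP-D3(BJ)/def2-SVP to ωB97X-D/def2-TZVP//B3LYP-D3(BJ)/def2-SVP, in electronic energy in the gas phase, raises the barrier, counted from the separated molecules, by 8.1 kcal/mol.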